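Seeing the two molecules side by side, the forecaster thought of a double hydrogen hand-over running through a ring, with no stop on the way. Before going on I pin down the names: partner A is `C[CH2:7][OH:1]`, which bears O1, H1, C7 and H7, and partner B is `C/[CH:3]=[CH:2]\O`, which bears C2 and C3. The whole step, with labels, is `C/[CH:3]=[CH:2]\O.C[CH2:7][OH:1]>>C[CH:7]=[O:1].C[CH2:3][CH2:2]O`.

What the drawings alone say: the hydroxyl hydrogen H1 sits on O1, and H7 sits on C7, the carbon next to O1. In the products the former H1 is on C3 and the former H7 is on C2, the carbon that carries the hydroxyl group of partner B. So O1-H1 breaks and C7-H7 breaks, while H1-C3 forms and H7-C2 forms. The carbon-oxygen bond C7-O1 rises to a double bond, and C2-C3 drops to a single bond. Count the reacting atoms round: O1, H1, C3, C2, H7, C7, six atoms in a ring.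

Now the forecaster's line of thought. The forecaster reasoned that O1 draws electron density away from C7, so that H7 would leave like a hydride, but it mistook the cause: what helps a hydride leave is donation from a lone pair of O1, not withdrawal. It reasoned that H1 would leave the hydroxyl group like a proton. In the forecaster's view the hydroxyl group of the second molecule would push density onto C3, so that C3 should be the place for the proton-like hydrogen. The forecaster thought that C2 would then be the landing site for the hydride-like hydrogen. This push and pull was expected to take something off the barrier compared with a plain alkene. The forecaster argued that a strong bond from carbon to hydrogen and a bond from oxygen to hydrogen would still have to stretch in one passage, so that the barrier should stay high. The forecaster judged that the step would give off energy, and it reasoned that such a transfer should have a central transition state. The forecaster expected the hydride-like transfer to be somewhat less advanced than the proton-like one, because it mistakenly thought C2 the less electrophilic carbon, when C2 is in fact the more electrophilic of the two alkene carbons. On the lengths, the forecaster expected C7-H7 to be clearly stretched and H7-C2 to be still long.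

Then the calculation. As for the course of the path, the path has a single stage. For the geometry of the saddle point the calculation gives lengths of 1.49 Å for H7-C2 and 1.28 Å for H1-C3 and 1.26 Å for C7-H7 and 1.31 Å for O1-H1 at the transition state. For reference, the calculation gives C7-H7 measuring 1.11 Å at the reactant end of the path and O1-H1 measuring 0.97 Å.

A note on conventions before the bond orders: bond orders are Wiberg bond orders in the IAO basis and charges are IAO charges. On the side of partner A, the bond order of C7-H7 at the transition state, 0.59, is larger than that of O1-H1, 0.36. On the side of partner B, the bond order of H1-C3 at the transition state, 0.53, is larger than that of H7-C2, 0.35. In terms of progress, C7-H7 has made 38% of its change in bond order at the transition state, and O1-H1 has made 57% of its change in bond order. For the two new bonds, H7-C2 has made 37% of its change in bond order, and H1-C3 has made 55% of its change in bond order. Over the whole ring, on average the four forming and breaking bonds stand at 47% of their change in bond order. The calculation also gives a synchronicity of 0.87 at the transition state. On the flow of charge between the two molecules, partner A has taken up 0.03 e of charge at the transition state.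

Now the energies, and the convention for them: what follows is electronic energy at B3LYP-D3(BJ)/def2-SVP in the gas phase wherever nothing else is named, with each barrier counted from the separated molecules. For the climb the calculation gives a 29.9 kcal/mol barrier in electronic energy above the separated molecules at B3LYP-D3(BJ)/def2-SVP in the gas phase. For the balance of the step it gives a reaction energy of -10.6 kcal/mol in electronic energy between the separate, relaxed molecules of the two sides at B3LYP-D3(BJ)/def2-SVP in the gas phase.

Item by item, for my own calibration. On the barrier: the blind forecast of 43.0 kcal/mol for the barrier in electronic energy above the separated molecules at B3LYP-D3(BJ)/def2-SVP in the gas phase came out 13.1 kcal/mol too high. On the position of the saddle point: the blind forecast that the transition state would be central holds: the saddle point is central. On the new bond to C2: the blind forecast of 1.45 Å for H7-C2 at the transition state came out 0.04 Å too short, which counts as a hit. On the breaking bond at C7: the forecast of 1.35 Å for C7-H7 came out 0.09 Å too long, which counts as a hit. With the geometries unchanged, a better level, ωB97M-V/def2-TZVP, gives this step a barrier of 40.2 kcal/mol.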